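Notes to self, for later. The ring in which the bonds change has five atoms at the saddle point of `[CH2:7]=[S+:1][O-:9].C[C:3]#[C:8]CC#N>>C[C:3]1=[C:8](CC#N)[O:9][S:1][CH2:7]1`: C7, S1 and O9 come from `[CH2:7]=[S+:1][O-:9]`, C3 and C8 from `C[C:3]#[C:8]CC#N`. Reading the two sides: C7, the methylene end, bonds to C3, the alkyne carbon with the methyl group. O9 bonds to C8, the alkyne carbon with the cyanomethyl group. Two bonds form, C7-C3 and O9-C8. C7-S1, drawn double on the left, drops to a single bond. C3-C8 is drawn triple on the left and double on the right. The molecule on the right carries no formal charges.

As drawn, from left to right, this step is a 1,3-dipolar cycloaddition of a sulfine (a thiocarbonyl oxide) to an alkyne.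

The saddle point and the minima on both sides were optimised at B3LYP-D3(BJ)/def2-SVP, and every other level in these notes is a single point on those structures. Open for me: how high is this saddle point at each level, what reaction energy comes with each level, and how far does each barrier lie from the one at the geometry's own level?

The setting, unless another is named: electronic energy, B3LYP-D3(BJ)/def2-SVP, the gas phase, with a barrier measured from the separated molecules. The optimised structures themselves give an 11.3 kcal/mol barrier above the separated molecules, in electronic energy at B3LYP-D3(BJ)/def2-SVP in the gas phase. The first single point on my list brings a 15.7 kcal/mol barrier above the separated molecules, in electronic energy at M06-2X/6-311+G(d,p)//B3LYP-D3(BJ)/def2-SVP in the gas phase. Changing the basis set under that functional name, the calculation has a 21.6 kcal/mol barrier above the separated molecules, in electronic energy at M06-2X/def2-TZVP//B3LYP-D3(BJ)/def2-SVP in the gas phase. The next level on my list brings a 17.5 kcal/mol barrier above the separated molecules, in electronic energy at PBE0-D3(BJ)/def2-TZVP//B3LYP-D3(BJ)/def2-SVP in the gas phase. My last level returns a 21.5 kcal/mol barrier above the separated molecules, in electronic energy at ωB97M-V/def2-TZVP//B3LYP-D3(BJ)/def2-SVP in the gas phase.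

Now the two ends of the path, in the same order. The geometry's own level has a reaction energy that comes to -64.2 kcal/mol between the separate, relaxed molecules of the two sides, in electronic energy at B3LYP-D3(BJ)/def2-SVP in the gas phase. Next stands a reaction energy that comes to -62.3 kcal/mol between the separate, relaxed molecules of the two sides, in electronic energy at M06-2X/6-311+G(d,p)//B3LYP-D3(BJ)/def2-SVP in the gas phase. After that comes a reaction energy that comes to -51.2 kcal/mol between the separate, relaxed molecules of the two sides, in electronic energy at M06-2X/def2-TZVP//B3LYP-D3(BJ)/def2-SVP in the gas phase. Then there is a reaction energy that comes to -54.1 kcal/mol between the separate, relaxed molecules of the two sides, in electronic energy at PBE0-D3(BJ)/def2-TZVP//B3LYP-D3(BJ)/def2-SVP in the gas phase. The list closes with a reaction energy that comes to -51.4 kcal/mol between the separate, relaxed molecules of the two sides, in electronic energy at ωB97M-V/def2-TZVP//B3LYP-D3(BJ)/def2-SVP in the gas phase.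

Last, each barrier set against the geometry's own level, again in the same order of levels. Starting the round, with B3LYP-D3(BJ)/def2-SVP as the reference, M06-2X/6-311+G(d,p)//B3LYP-D3(BJ)/def2-SVP gives a barrier, counted from the separated molecules, that is 4.4 kcal/mol higher, in electronic energy in the gas phase. For the second single point, with B3LYP-D3(BJ)/def2-SVP as the reference, M06-2X/def2-TZVP//B3LYP-D3(BJ)/def2-SVP gives a barrier, counted from the separated molecules, that is 10.3 kcal/mol higher, in electronic energy in the gas phase. For the third, with B3LYP-D3(BJ)/def2-SVP as the reference, PBE0-D3(BJ)/def2-TZVP//B3LYP-D3(BJ)/def2-SVP gives a barrier, counted from the separated molecules, that is 6.2 kcal/mol higher, in electronic energy in the gas phase. And for the fourth, with B3LYP-D3(BJ)/def2-SVP as the reference, ωB97M-V/def2-TZVP//B3LYP-D3(BJ)/def2-SVP gives a barrier, counted from the separated molecules, that is 10.2 kcal/mol higher, in electronic energy in the gas phase.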